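Here is the step: `C[C:1]#[N+:8][CH-:2][C:4](F)=[C:3](C)[CH3:9]>>C/[CH:1]=[N:8]/[CH:2]=[C:4](/F)[C:3](C)=[CH2:9]`. I start with what sits where. C1 carries a methyl group and a triple bond to N8. N8 bears the formal plus charge. Its neighbour C2 bears the formal minus charge and one hydrogen. C2 is joined to C4, and C4 carries the fluorine. C4 is double-bonded to C3. C3 carries two methyl groups, and one of them, C9, holds the named hydrogen H9.

Now the right-hand side. The former H9 stands on C1, and C9 is a methylene end on C3. The formal charges are gone. H9-C1 forms. H9-C9 breaks. C9-C3 rises to a double bond. C4-C2 rises to a double bond. C3-C4 drops to a single bond. C1-N8 drops to a double bond.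

The step drawn here, read from left to right, is a [1,6] shift of hydrogen from a methyl group, cis to the dipole on the far carbon of the vinyl group, to the nitrile carbon of a C-vinyl nitrile ylide, giving a 2-azatriene.

The saddle point and the minima on both sides were optimised at B3LYP-D3(BJ)/def2-SVP. Every other level here is a single point on those geometries. Three things are open. How high is the barrier? What does the reaction energy come to? How far do these numbers differ from one level to another? The setting, unless another is named: electronic energy, B3LYP-D3(BJ)/def2-SVP, the gas phase, with a barrier measured from the reactant at its lowest located minimum.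

I go to the barrier now. In the calculation, with the saddle point and the minima on both sides kept as optimised at B3LYP-D3(BJ)/def2-SVP, the barrier in electronic energy above the reactant at its lowest located minimum in the gas phase comes to 13.4 kcal/mol at B3LYP-D3(BJ)/def2-SVP, 15.3 kcal/mol at B3LYP/6-31G(d), 13.2 kcal/mol at B3LYP-D3(BJ)/6-31G(d), 14.4 kcal/mol at B3LYP-D3(BJ)/def2-TZVP, 15.8 kcal/mol at ωB97M-V/def2-TZVP and 13.9 kcal/mol at ωB97X-D/def2-SVP.

Now the reaction energy, level by level, in the same order. I begin with a reaction energy of -23.2 kcal/mol at B3LYP-D3(BJ)/def2-SVP in the gas phase, in electronic energy, between the reactant and the product, each at its lowest located minimum. Then I write down a reaction energy of -23.9 kcal/mol at B3LYP/6-31G(d)//B3LYP-D3(BJ)/def2-SVP in the gas phase, in electronic energy, between the reactant and the product, each at its lowest located minimum. Next comes a reaction energy of -24.7 kcal/mol at B3LYP-D3(BJ)/6-31G(d)//B3LYP-D3(BJ)/def2-SVP in the gas phase, in electronic energy, between the reactant and the product, each at its lowest located minimum. After that I note a reaction energy of -23.6 kcal/mol at B3LYP-D3(BJ)/def2-TZVP//B3LYP-D3(BJ)/def2-SVP in the gas phase, in electronic energy, between the reactant and the product, each at its lowest located minimum. The step then has a reaction energy of -27.2 kcal/mol at ωB97M-V/def2-TZVP//B3LYP-D3(BJ)/def2-SVP in the gas phase, in electronic energy, between the reactant and the product, each at its lowest located minimum. My last entry is a reaction energy of -24.6 kcal/mol at ωB97X-D/def2-SVP//B3LYP-D3(BJ)/def2-SVP in the gas phase, in electronic energy, between the reactant and the product, each at its lowest located minimum.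

Back to the barrier. I set each level against the geometry's own, one at a time, and I keep the same order. To begin, going from B3LYP-D3(BJ)/def2-SVP to B3LYP/6-31G(d)//B3LYP-D3(BJ)/def2-SVP, in electronic energy in the gas phase, raises the barrier, counted from the reactant at its lowest located minimum, by 1.9 kcal/mol. Next, going from B3LYP-D3(BJ)/def2-SVP to B3LYP-D3(BJ)/6-31G(d)//B3LYP-D3(BJ)/def2-SVP, in electronic energy in the gas phase, moves the barrier, counted from the reactant at its lowest located minimum, by 0.2 kcal/mol: the two values count as about the same. Then going from B3LYP-D3(BJ)/def2-SVP to B3LYP-D3(BJ)/def2-TZVP//B3LYP-D3(BJ)/def2-SVP, in electronic energy in the gas phase, moves the barrier, counted from the reactant at its lowest located minimum, by 1.0 kcal/mol: the two values count as about the same. After that, going from B3LYP-D3(BJ)/def2-SVP to ωB97M-V/def2-TZVP//B3LYP-D3(BJ)/def2-SVP, in electronic energy in the gas phase, raises the barrier, counted from the reactant at its lowest located minimum, by 2.4 kcal/mol. Finally, going from B3LYP-D3(BJ)/def2-SVP to ωB97X-D/def2-SVP//B3LYP-D3(BJ)/def2-SVP, in electronic energy in the gas phase, moves the barrier, counted from the reactant at its lowest located minimum, by 0.5 kcal/mol: the two values count as about the same.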